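I start with what the forecaster could see, and what not. It had the structures, the bonds that change, the level and the medium. It had no number from any calculation. Here is the drawing: `C[C:7](=O)[C@:9]1(C2CC2)[CH:4]=[CH:6][CH:2]=[CH:8]1>>C[C:7](=O)[C@H:4]1[C:9](C2CC2)=[CH:8][CH:2]=[CH:6]1`.

As drawn, from left to right, this step is a [1,5]-sigmatropic shift of an acyl group around a cyclopentadiene ring.

I read the drawing before anything else. The ring has five carbons. C9 is the saturated one, and C4 and C8 are its neighbours in the ring. C9 carries the acetyl group through C7, and it carries a cyclopropyl group as well. In the reactant the ring's double bonds are C4-C6 and C2-C8. C7-C9 breaks. C7-C4 forms. C9-C8 and C6-C2 rise to double bonds. C4-C6 and C2-C8 drop to single bonds. On the right, C4 is the saturated ring carbon and bears the acetyl group. C9 is now a diene carbon with the cyclopropyl group on it.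

Now the forecaster's line. The forecaster pictured C7 bridging C9 and C4 at the transition state. The forecaster reasoned that the carbonyl oxygen would help by delocalising electron density into the acyl fragment. That help should ease the barrier. The forecaster argued that the substituents would push the same way. It reasoned that the cyclopropyl group would conjugate with the pi system once it stood on a diene carbon. The product should then lie below the reactant, and that gain should lower the barrier. The same gain should pull the transition state somewhat toward the reactant side. The forecaster expected both partial bonds to be long. It expected C7-C9 to be a little shorter than C7-C4. The forecaster reasoned that the migrating carbon would not yet be equally shared. The forecaster judged the transition state central overall. The forecaster concluded with one figure for the barrier and one for each partial bond.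

I turn to the calculation now, and I fix the terms. Unless something else is named, an energy here is an electronic energy at ωB97M-V/def2-TZVP on geometries from B3LYP-D3(BJ)/def2-SVP in the gas phase, and a barrier is counted from the reactant at its lowest located minimum.

I take the two ends of the step. Between them stands a reaction energy of -3.5 kcal/mol in electronic energy between the separate, relaxed molecules of the two sides at ωB97M-V/def2-TZVP//B3LYP-D3(BJ)/def2-SVP in the gas phase.

What lies between those ends? The path has a single stage.

How high is its top? The climb comes out as a barrier of 21.2 kcal/mol in electronic energy above the reactant at its lowest located minimum at ωB97M-V/def2-TZVP//B3LYP-D3(BJ)/def2-SVP in the gas phase.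

The blind forecast of 22.0 kcal/mol for the barrier in electronic energy above the reactant at its lowest located minimum at ωB97M-V/def2-TZVP//B3LYP-D3(BJ)/def2-SVP in the gas phase came out 0.8 kcal/mol too high, which counts as a hit.

Next, the bond that breaks. The calculation starts from a C7-C9 distance of 1.56 Å at the reactant end of the path and reaches a C7-C9 distance of 1.93 Å at the transition state.

The forecast of 2.10 Å for C7-C9 came out 0.17 Å too long.

I go on to the bond that forms. The optimised saddle point has a C7-C4 distance of 1.93 Å, on the way to a C7-C4 distance of 1.54 Å at the product end of the path.

The blind forecast of 2.20 Å for C7-C4 at the transition state came out 0.27 Å too long.

I set the two side by side. C7-C4 at the transition state, 1.93 Å, and C7-C9, 1.93 Å, are about the same.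

Lengths are one measure, and I want a second. Charges are IAO charges and bond orders are Wiberg bond orders in the IAO basis, at B3LYP-D3(BJ)/def2-SVP.

At the saddle point the calculation has C7-C4 with a bond order of 0.41 at the transition state and C7-C9 with a bond order of 0.42. The ring shares the change, with C9-C8 with a bond order of 1.30 and C6-C2 with a bond order of 1.41. Its other two bonds stand at C4-C6 with a bond order of 1.36 and C2-C8 with a bond order of 1.45.

I check the charges on the three carbons too. C7 has 0.39 e on C7 at the reactant end of the path and 0.40 e on C7 at the transition state. C9 has -0.02 e on C9 at the reactant end of the path and 0.00 e on C9 at the transition state. C4 has -0.14 e on C4 at the reactant end of the path and -0.15 e on C4 at the transition state.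

How far have the two bonds come? C7-C4 has made 42% of its change in bond order, and C7-C9 has made 55% of its change in bond order. The two forming and breaking bonds have made 49% of their change in bond order on average. The same pair gives a synchronicity of 0.87 at the transition state.

On the look of the saddle point, the blind forecast that the transition state would be central holds: the transition state is central.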